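`CC[C:5]1=[C:4](OC)[C@H:2]2CC[C@@H:8]1[C:3]2=[O:9]>>CC[C:5]1=[CH:8]CC[CH:2]=[C:4]1OC.[C-:3]#[O+:9]`

`COC(=O)O[C:5]1=[C:4](OC)[C@@H:2]2CC[C@H:8]1[C:3]2=[O:9]>>COC(=O)O[C:5]1=[CH:8]CC[CH:2]=[C:4]1OC.[C-:3]#[O+:9]`

The two reactions drawn here belong to one class: read from left to right, each is a cheletropic loss of carbon monoxide from a cyclic ketone to a diene.

Handedness aside, the single change between the two structures is the group on C5: an ethyl group in the ethyl member, and in the methoxycarbonyloxy member a methoxycarbonyloxy group, joined to the ring through an oxygen atom. Everything else in the two drawings is the same, except that the bicyclic frameworks are drawn as mirror images, which does not affect the barriers. Each starting molecule is a bridged bicyclic ketone. Its six-membered carbon ring holds one double bond and two neighbouring methylene groups, and a single carbonyl carbon links two opposite ring atoms. That carbonyl carbon is C3, it carries O9, and it is bonded to the bridgehead carbons C2 and C8. C4 and C5 are the two carbons of the ring double bond: C4 carries a methoxy group and is bonded to C2, while C5 carries the varied group and is bonded to C8. In both members, C2-C3 and C8-C3 break, and no bond forms between atoms that were apart. C2-C4 and C5-C8 each rise to a double bond, C3-O9 rises to a triple bond, and C4-C5 drops to a single bond. C5 keeps all its neighbours, so the varied group sits on an atom with no breaking bond, directly next to C8, one end of a breaking bond. C3 and O9 leave as carbon monoxide. The other product of each member is a six-membered ring diene with the methoxy group and the varied group on neighbouring ring carbons.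

Which barrier is the lower is said only for gaps over 1.0 kcal/mol; both members' barriers are counted from the reactant at its lowest located minimum; each structure is the one optimised at B3LYP-D3(BJ)/def2-SVP, whatever the level of its energy; every barrier below is an electronic energy in the gas phase.

At B3LYP-D3(BJ)/def2-SVP the calculation gives 33.4 kcal/mol for the ethyl member and 36.8 kcal/mol for the methoxycarbonyloxy member: the two lie 3.4 kcal/mol apart, and the ethyl member has the lower barrier.

The ethyl member comes to a barrier of 30.7 kcal/mol at B3LYP-D3(BJ)/def2-TZVP, the methoxycarbonyloxy member to one of 32.4 kcal/mol: the ethyl member has the lower barrier, by 1.7 kcal/mol.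

The barriers move by -2.7 kcal/mol for the ethyl member and by -4.4 kcal/mol for the methoxycarbonyloxy member between B3LYP-D3(BJ)/def2-SVP and B3LYP-D3(BJ)/def2-TZVP; the gap between the two, counted as the methoxycarbonyloxy member's barrier less the ethyl member's, changes from +3.4 kcal/mol to +1.7 kcal/mol, by 1.7 kcal/mol.

Among 320 counted pairs that 264 reactions of the class form, by size, the median move is 3.4 kcal/mol for a barrier and 0.2 kcal/mol for a gap, and eight gaps of ten move by 0.5 kcal/mol or less; the order that is called at B3LYP-D3(BJ)/def2-SVP, in 131 pairs, stands at B3LYP-D3(BJ)/def2-TZVP in 107, is turned round in none and is too close to call in 24; the count takes in this pair too.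

Should a further pair of this class come up, take the gap at B3LYP-D3(BJ)/def2-SVP as the estimate of the gap at B3LYP-D3(BJ)/def2-TZVP, usually to within 0.5 kcal/mol; a single barrier is another matter: its median move, 3.4 kcal/mol, is at least twice the gap's, 0.2 kcal/mol; how true either level is lies outside these numbers.

For this pair the gap's move is 1.7 kcal/mol: beyond the 0.5 kcal/mol that covers eight cases of ten; and the order stands: the lower barrier is the ethyl member's at B3LYP-D3(BJ)/def2-SVP and at B3LYP-D3(BJ)/def2-TZVP.

How often such an estimate holds was counted on some computed cases of the class; for further cases it may hold less often.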